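Notes on this step, structures in front of me: `C1CCC(CC1)/N=C(/Nc1cc(c[n:2]c1)N)S.c1c([CH2:3][Br:5])ccc(c1)F>>c1cc([CH2:3][n+:2]2cc(cc(c2)N/C(=N/C2CCCCC2)S)N)ccc1F.[Br-:5]`

In the substrate, N2 is the ring nitrogen of a six-membered ring, and both ring carbons next to it carry hydrogen. One ring carbon further out on each side sits a substituent: the amino group on one side, and on the other a nitrogen-linked chain carrying sulfur and the cyclohexyl group. In the fluorobenzyl bromide, C3 is a methylene carbon bearing Br5 and the aryl ring, with fluorine para to C3.

What happens here is a displacement of halide from an alkyl halide by the ring nitrogen of a pyridine-type ring.

Comparing the two sides: N2-C3 forms and C3-Br5 breaks. Both reactants are neutral as drawn, and the products are a cation with its formal plus on N2 and a bromide anion.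

Open questions. How long are the two bonds at the saddle point? How much bond does each have there? Which partner gives electrons? How large is the barrier?

The reference lengths come from the outer pictures: C3-Br5 at 1.97 Å at the start of the path and N2-C3 at 1.48 Å at the path's product end. Then the middle picture: the calculation has 1.96 Å for N2-C3 and 2.58 Å for C3-Br5 in the transition structure.

On to how much bond each one has. A note on terms: charges and Wiberg bond orders are those of GFN2-xTB. Computed, the two bonds stand as N2-C3 with a bond order of 0.36 at the saddle point and C3-Br5 with a bond order of 0.45.

Now the direction of electron flow between the partners. The substrate has given up charge at the transition state, and the fluorobenzyl bromide has taken up charge at the transition state.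

The height remains. The geometries and energies were obtained with OrbMol v2, which is a neural network potential. For the energies, gas-phase electronic energy is meant, counted from the separated molecules, save where noted. For this step the calculation arrives at a barrier that comes to 19.6 kcal/mol. The path was traced from a single starting conformer. The potential imitates ωB97M-V in def2-TZVPD.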